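Exam question: in the step `C[C@@H:1]1[CH:6]=[C:5](C2OCCO2)[CH2:8][N:2]=[N:9]1>>C/[CH:1]=[CH:6]\[C:5](C1OCCO1)=[CH2:8].[N:2]#[N:9]`, which bonds change, where on the path does the transition state lie, and how high is the barrier?

Answer. Start with what is drawn. C1 carries a methyl group and a hydrogen and is bonded to N9. C8 is a bare methylene end bonded to N2. C5, the neighbour of C8, carries the dioxolanyl group, and C6, the neighbour of C1, carries a hydrogen. C5 and C6 share the one carbon-carbon double bond of the ring, and N2 and N9 share the nitrogen-nitrogen double bond. The ring of `C[C@@H]1C=C(C2OCCO2)CN=N1` holds six atoms, four carbons and two nitrogens.

Comparing the two sides of the arrow gives the list of changes. C1-N9 breaks and C8-N2 breaks. C1-C6 rises to a double bond, and C5-C8 rises to a double bond. C6-C5 drops to a single bond, and N2-N9 rises to a triple bond. The four carbons C1, C6, C5 and C8 end up in the diene `C=C(/C=C\C)C1OCCO1`, and the two nitrogens leave as `N#N`.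

The step drawn here, read from left to right, is a retro-Diels-Alder loss of dinitrogen from a 3,6-dihydropyridazine to a diene.

The forecaster reasoned that the step would be the reverse of a cycloaddition, with a single transition state and no intermediate, so it expected one stage. The forecaster judged that the driving force would be enormous, with dinitrogen leaving and the diene gaining full conjugation. A step with such a driving force should reach its transition state early, the forecaster concluded. The forecaster thought that the methyl group on C1 would stabilise the allylic character developing there. It reasoned that C1-N9 would therefore be the weaker bond, and it expected C1-N9 to change before C8-N2. The forecaster argued that the dioxolanyl group on C5 would offer C8 little extra help. For the barrier, the forecaster reasoned that the forming triple bond would pay back much of the cost of stretching the two carbon-nitrogen bonds. It expected the methyl group on C1 to lower the barrier a little further.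

Now the path, from the reactant end to the product end. Unless something else is named, an energy here is an electronic energy at B3LYP-D3(BJ)/def2-SVP in the gas phase, and a barrier is counted from the minimum at the reactant end of the path. The bond orders are of Wiberg's kind, in the IAO basis. The things to look at in the molecule are the two carbon-nitrogen bonds of the ring, each with its length and its bond order.

In the ring on the way up, at 26% of the stretch of the path in which the bonds change the electronic energy at B3LYP-D3(BJ)/def2-SVP in the gas phase is 12.5 kcal/mol above the minimum at the reactant end of the path, with C1-N9 at 1.84 Å (bond order 0.62), C8-N2 at 1.74 Å (0.69).

Where does the transition state lie? The transition state lies at 34% of the stretch of the path in which the bonds change. On its position, the blind forecast that the transition state would be early does not hold: judged by how far the bond changes have come, the transition state is central.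

How high is that summit? The saddle point gives the step a 13.5 kcal/mol barrier in electronic energy above the minimum at the reactant end of the path at B3LYP-D3(BJ)/def2-SVP in the gas phase. Beside it stands a 17.1 kcal/mol barrier in electronic energy above the minimum at the reactant end of the path at ωB97M-V/def2-TZVP//B3LYP-D3(BJ)/def2-SVP in the gas phase. For the height, the blind forecast of 32.0 kcal/mol for the barrier in electronic energy above the minimum at the reactant end of the path at B3LYP-D3(BJ)/def2-SVP in the gas phase was 18.5 kcal/mol too high.

How many stages does the path have? The blind forecast that the path would run in one stage holds: the path runs in one stage.

Do the two carbon-nitrogen bonds change together or one after the other? C1-N9 reaches half of its change at 37% of the stretch of the path in which the bonds change; C8-N2 reaches half of its change at 40% of that stretch. The blind forecast that C1-N9 would change before C8-N2 along the path stays open: the calculation does not settle it.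

What remains is the stretch beyond the saddle point, where the two carbon-nitrogen bonds are again what to watch. Along it, at 76% of the stretch of the path in which the bonds change the electronic energy at B3LYP-D3(BJ)/def2-SVP in the gas phase is 5.4 kcal/mol below the minimum at the reactant end of the path, with C1-N9 at 2.32 Å (bond order 0.11), C8-N2 at 2.27 Å (0.13). The point at 76% of that stretch is not the path's end: its energy stands 25.9 kcal/mol above the minimum at the product end of the path. The calculation gives a reaction energy in electronic energy between the minima at the two ends of the path at B3LYP-D3(BJ)/def2-SVP in the gas phase that comes to -31.3 kcal/mol.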